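All right, we put the same two molecules on the board for all four paths: `CC(C)/[CH:8]=[S+:3]/[O-:4]` and `C1CC1[CH:2]=[CH2:9]`. C8 and O4 are the ends of the dipole, with S3 as its middle atom; C2 carries the cyclopropyl group and C9 is the methylene end of the alkene. What differs between the paths is which alkene carbon meets which end of the dipole, and whether the arrangement is endo or exo, named by the cyclopropyl group. We draw one case in full: `CC(C)/[CH:8]=[S+:3]/[O-:4].C1CC1[CH:2]=[CH2:9]>>CC(C)[C@@H:8]1[S:3][O:4][C@H:2](C2CC2)[CH2:9]1`. Here C8-C9 forms and O4-C2 forms, and we call this the substituted carbon at oxygen mode. The other mode swaps the partners: C8-C2 forms and O4-C9 forms, and that is the substituted carbon at carbon mode. Each mode comes as endo and as exo, which gives four paths. On every path C8-S3 drops to a single bond and C2-C9 drops to a single bond, and at the transition state the reacting atoms form a ring of five atoms. The endo paths end at `CC(C)[C@H]1C[C@@H](C2CC2)OS1` for the oxygen mode and `CC(C)[C@@H]1SOC[C@@H]1C1CC1` for the carbon mode; the exo paths end at `CC(C)[C@@H]1C[C@@H](C2CC2)OS1` and `CC(C)[C@@H]1SOC[C@H]1C1CC1`.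

We have three questions on the board. How far has each new bond come at each transition state? How high is each barrier above the separated molecules? And what goes with the barrier across the four?

For the bond changes, and for the charges further on, charges are IAO charges and bond orders are Wiberg bond orders in the IAO basis, at B3LYP-D3(BJ)/def2-SVP. We start with the endo form of the oxygen mode and its pair of new bonds. C8-C9 has covered 45% of the way to its product bond order at the transition state of the endo substituted carbon at oxygen path, and O4-C2 has covered 28% of the way to its product bond order. Read side by side, at the transition state of the endo substituted carbon at oxygen path, C8-C9 is further along than O4-C2. The endo form of the carbon mode has the other pair of new bonds. C8-C2 has covered 39% of the way to its product bond order at the transition state of the endo substituted carbon at carbon path, and O4-C9 has covered 36% of the way to its product bond order. Read side by side, C8-C2 and O4-C9 are about equally far along at the transition state of the endo substituted carbon at carbon path. Now the exo forms of the same two modes. C8-C9 has covered 44% of the way to its product bond order at the transition state of the exo substituted carbon at oxygen path, and O4-C2 has covered 26% of the way to its product bond order. On the carbon mode, C8-C2 has covered 37% of the way to its product bond order at the transition state of the exo substituted carbon at carbon path, and O4-C9 has covered 36% of the way to its product bond order. C8-C2 and O4-C9 are about equally far along at the transition state of the exo substituted carbon at carbon path. Where do these structures stand along the path? The transition state is early in all four paths.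

How high are these four transition states? Barriers are counted from the separated molecules; unless something else is named they are given in electronic energy, in the gas phase, at ωB97M-V/def2-TZVP//B3LYP-D3(BJ)/def2-SVP. Lining up the four paths, the calculation has them in rising order of the barrier in electronic energy above the separated molecules at ωB97M-V/def2-TZVP//B3LYP-D3(BJ)/def2-SVP in the gas phase: the exo substituted carbon at oxygen path, 18.8 kcal/mol; the endo substituted carbon at oxygen path, 20.1 kcal/mol; the endo substituted carbon at carbon path, 22.6 kcal/mol, and the exo substituted carbon at carbon path, 23.4 kcal/mol, about the same. Within the oxygen mode, the exo substituted carbon at oxygen path is favoured over the endo substituted carbon at oxygen path, of the paths computed, and the barrier in electronic energy above the separated molecules at ωB97M-V/def2-TZVP//B3LYP-D3(BJ)/def2-SVP in the gas phase of the endo substituted carbon at oxygen path lies 1.3 kcal/mol above that of the exo substituted carbon at oxygen path. The carbon mode has its own two gaps: the barrier in electronic energy above the separated molecules at ωB97M-V/def2-TZVP//B3LYP-D3(BJ)/def2-SVP in the gas phase of the endo substituted carbon at carbon path lies 3.8 kcal/mol above that of the exo substituted carbon at oxygen path, and the barrier in electronic energy above the separated molecules at ωB97M-V/def2-TZVP//B3LYP-D3(BJ)/def2-SVP in the gas phase of the exo substituted carbon at carbon path lies 4.6 kcal/mol above that of the exo substituted carbon at oxygen path. The four barriers span a range of 4.6 kcal/mol between the lowest and the highest value of the barrier in electronic energy above the separated molecules at ωB97M-V/def2-TZVP//B3LYP-D3(BJ)/def2-SVP in the gas phase in the series.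

Now the charges at the transition states. We begin on the alkene carbons, with a charge of -0.30 e on C9 at the transition state of the exo substituted carbon at oxygen path beside a charge of -0.05 e on C2. Then comes a charge of -0.19 e on C9 at the transition state of the exo substituted carbon at carbon path beside a charge of -0.16 e on C2. O4 carries the formal negative charge in the drawn dipole. For that oxygen, in rising order of the charge on O4 at the transition state: the exo substituted carbon at oxygen path, -0.76 e, and the endo substituted carbon at oxygen path, -0.75 e, about the same; the endo substituted carbon at carbon path, -0.70 e, and the exo substituted carbon at carbon path, -0.69 e, about the same. Does the charge on O4 at the transition state go along with the barrier here? Among the four paths, in every pair that differs in both, the lower barrier in electronic energy above the separated molecules at ωB97M-V/def2-TZVP//B3LYP-D3(BJ)/def2-SVP in the gas phase goes with the more negative charge on O4 at the transition state; in one further pair the barrier differs though that charge does not. Now the reaction energies. For the four products, in rising order of the reaction energy in electronic energy between the separate, relaxed molecules of the two sides at ωB97M-V/def2-TZVP//B3LYP-D3(BJ)/def2-SVP in the gas phase: the endo substituted carbon at oxygen path, -37.3 kcal/mol, and the exo substituted carbon at oxygen path, -36.9 kcal/mol, about the same; the exo substituted carbon at carbon path, -35.2 kcal/mol; the endo substituted carbon at carbon path, -33.6 kcal/mol. Does the reaction energy go along with the barrier here? Among the four paths, in every pair that differs in both, the lower barrier in electronic energy above the separated molecules at ωB97M-V/def2-TZVP//B3LYP-D3(BJ)/def2-SVP in the gas phase goes with the lower reaction energy between the separate, relaxed molecules of the two sides; in one further pair the barrier differs though the reaction energy does not.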